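`CC(C)(C)[B@H-:5](C)[N+:6](C)=[CH2:3]`

Boron B5 carries a tert-butyl group, a methyl group and the hydrogen H5, and its fourth bond goes to N6, which bears a methyl group and a double bond to the methylene carbon C3: `CC(C)(C)[B@H-:5](C)[N+:6](C)=[CH2:3]>>CC(C)(C)[B:5](C)[N:6](C)[CH3:3]`. As drawn, from left to right, this step is a hydride shift from boron to carbon in the Lewis adduct of a borane and an imine. The step starts from the Lewis adduct of the borane and the imine, and the B-N bond stays; the saddle point and the path are computed here for that adduct alone, in the gas phase. In the reactant, B5 is four-coordinate with a formal negative charge and is drawn as a stereocentre, while N6 has a formal positive charge. Beyond N6, C3 carries only its two hydrogens. In the step, H5-C3 forms, B5-H5 breaks, and C3-N6 drops to a single bond. The product has no formal charges: B5 is three-coordinate and no longer a stereocentre, and C3 has become a methyl group, the second on N6. A barrier is counted from the reactant at its lowest located minimum; the geometries are those optimised in the gas phase, and a solvent model enters by single-point energies on them; every barrier here is an electronic energy at B3LYP-D3(BJ)/def2-SVP. For this step a barrier of 27.4 kcal/mol in the gas phase stands beside one of 30.2 kcal/mol in a conductor-like polarizable continuum model of acetonitrile: the change of medium shifts the barrier by +2.8 kcal/mol. Taking the 108 counted steps of the class together, eight of ten shifts lie from +1.9 kcal/mol to +3.3 kcal/mol, around a median of +2.7 kcal/mol; this step is one of the counted; it lies within that span. If a further step of this class is in question, to get the barrier in the conductor-like model of acetonitrile, add 2.7 kcal/mol to the one in the gas phase, the margin being 0.8 kcal/mol, the span's greatest distance from the median; no error of a continuum model is in that margin, only the spread of the shift. Worked through for this step, 27.4 kcal/mol plus 2.7 kcal/mol equals 30.1 kcal/mol; computed in the conductor-like model of acetonitrile, the barrier is 30.2 kcal/mol, and that leaves 0.1 kcal/mol, inside the margin; the barrier in the gas phase, left as it is, lies 2.8 kcal/mol from the value computed in the conductor-like model of acetonitrile.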